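`C[C@@H:7]1[CH:9]=[C:4](OC(F)(F)F)[CH2:2][C:8](=O)[O:5]1`

Two bonds have to break in this step, C2-C8 and C7-O5, and no bond forms between atoms that are apart in the reactant. The remaining changes are changes of bond order between atoms that stay joined: C2-C4 rises to a double bond, C9-C7 rises to a double bond, O5-C8 rises to a double bond, and C4-C9 drops to a single bond. The whole step, as drawn, is `C[C@@H:7]1[CH:9]=[C:4](OC(F)(F)F)[CH2:2][C:8](=O)[O:5]1>>C/[CH:7]=[CH:9]/[C:4](OC(F)(F)F)=[CH2:2].O=[C:8]=[O:5]`.

The reactant, `C[C@@H]1C=C(OC(F)(F)F)CC(=O)O1`, is a six-membered ring of five carbon atoms and one oxygen atom, with one double bond in the ring and a carbonyl group on it. With its labels it is `C[C@@H:7]1[CH:9]=[C:4](OC(F)(F)F)[CH2:2][C:8](=O)[O:5]1`. Going round the ring from the oxygen, O5 is joined to the carbonyl carbon C8 and to C7. C7 carries a methyl group and one hydrogen atom, and it is the one stereogenic centre of the molecule. C9, with one hydrogen atom, is double-bonded to C4. C4 carries the trifluoromethoxy group, attached through its oxygen atom. C2 is a methylene group that links C4 to C8. C8 and O5 are the two ring atoms of an ester group.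

Two molecules come out of the step, and the six ring atoms divide into a set of four and a set of two. C8 and O5, with the carbonyl oxygen, leave as carbon dioxide, `O=C=O`. C7, C9, C4 and C2 stay joined as the chain of the diene `C=C(/C=C/C)OC(F)(F)F`, labelled `C/[CH:7]=[CH:9]/[C:4](OC(F)(F)F)=[CH2:2]`. The methyl group stays on C7, which is now a doubly bonded carbon and no longer stereogenic. The double bond at C7 is drawn trans, with the methyl group and C4 on opposite sides. The trifluoromethoxy group stays on C4, now an inner carbon of the diene, next to the methylene end at C2. No hydrogen atom moves in this step.

53 reactions that we have computed ourselves make up a card of this reaction's class: each, as drawn, a retro-hetero-Diels-Alder loss of carbon dioxide from a 3,6-dihydro-2-pyranone to a diene, each with a path that joins its two ends; all of them are computed here along the path that forms the new stereogenic double bond in the (E) form, and start from a 3,6-dihydro-2-pyranone with groups at position 6 and on the double bond. At ωB97M-V/def2-TZVP//B3LYP-D3(BJ)/def2-SVP in the gas phase, all energies are electronic; a barrier counts from the minimum at the reactant end of the path. Eight of ten barriers of the card lie between 36.3 kcal/mol and 50.2 kcal/mol; the median is 40.6 kcal/mol. The card's test on itself: each member is left out in turn and given the median of the others; the mean absolute error is 4.9 kcal/mol, and 21% of the estimates lie within two kcal/mol. Made without this reaction, the estimate is 40.7 kcal/mol. Its calculated barrier is 38.1 kcal/mol. This barrier lies inside the span in which eight of ten of the card's barriers lie. At 2.6 kcal/mol too high, the estimate's miss is smaller than the card's mean error of 4.9 kcal/mol. At the saddle point, for C2-C8 the card's middle eight tenths run from 1.69 Å to 1.81 Å, the card's estimate is 1.74 Å, the calculated length 1.73 Å; for C7-O5 the card's middle eight tenths run from 2.20 Å to 2.26 Å, the card's estimate is 2.24 Å, the calculated length 2.21 Å. By how far its bonds have changed, this is a central transition state.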